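Let us put the step on the board: `COc1ccc(/C=C(\C#N)[S@+:8](c2cc(OC)c(OC)c(OC)c2)[O-:7])cc1[O-].C[CH2:9][Br:1]>>COc1ccc(/C=C(\C#N)[S@+:8](c2cc(OC)c(OC)c(OC)c2)[O:7][CH2:9]C)cc1[O-].[Br-:1]`.

In the substrate, O7 carries a formal negative charge and sits on S8, which carries a formal positive charge. S8 also bears a trimethoxyphenyl ring and the alkene carbon that holds the cyano group. The other alkene carbon bears a second ring, with a methoxy group and a ring oxygen that carries a second formal negative charge. In the bromoethane, C9 is the methylene carbon: it holds a methyl group, two hydrogens and Br1.

Now the drawn changes. O7-C9 forms and C9-Br1 breaks. Bromide appears as a separate anion, and the ethyl group sits on O7 in the product.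

The step is an SN2 attack on an alkyl halide by an anion.

Several questions are open. How far apart are the reacting atoms at the transition state? What angle do the incoming oxygen and the departing bromine make at C9? How much bonding does each contact carry? Which partner gives up electrons? And what is the barrier?

We begin with the bond that must go, with C9-Br1 of length 1.97 Å in the path's first minimum. Set beside it, the calculation has lengths of 1.92 Å for O7-C9 and 2.71 Å for C9-Br1 in the transition structure. The new bond appears in the product with O7-C9 of length 1.48 Å at the product end. As for the three atoms O7, C9 and Br1, they span an angle O7-C9-Br1 of 156° in the transition structure.

To compare the two contacts in terms of bonding, we need a convention: charges and Wiberg bond orders are those of GFN2-xTB. The contact to oxygen shows an O7-C9 bond order of 0.38 at the transition state, next to a C9-Br1 bond order of 0.40. What about S8-O7, drawn as a single bond on both sides? The calculation assigns it an S8-O7 bond order of 1.52.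

Which way does charge go between the partners? The substrate has given up charge at the transition state, and the bromoethane has taken up charge at the saddle point.

That leaves the energy: barriers count from the partners' complex, in gas-phase electronic energy, save where noted. A neural network potential named OrbMol v2 yielded coordinates and energies. How high is the saddle point? For this step the computation shows a barrier that comes to 29.3 kcal/mol. The path was followed from a single initial conformer. The potential was trained to match ωB97M-V with def2-TZVPD.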